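Before any energy, what is attached to the atoms that react? In the diene `C1CC12[CH:8]=[CH:3][CH:5]=[CH:4]2` the four carbons C8, C3, C5 and C4 each carry one hydrogen, and the two outer ones, C8 and C4, are both bonded to a ring carbon that also belongs to a three-membered ring. That carbon takes no part in the drawn bond changes, yet it stands next to both diene termini. In the aldehyde `C1CC([CH:6]=[O:7])C1` the carbonyl carbon C6 carries one hydrogen and a four-membered ring, the cyclobutyl group, while the oxygen O7 carries nothing but its double bond to C6.

Which bonds have to change? The drawing answers that much: `C1CC12[CH:8]=[CH:3][CH:5]=[CH:4]2.C1CC([CH:6]=[O:7])C1>>C1CC([C@H:6]2[C@@H:8]3C4(CC4)[C@@H:4]([CH:5]=[CH:3]3)[O:7]2)C1`. C8-C6 forms and C4-O7 forms, in the same step. C6-O7 drops to a single bond, C8-C3 drops to a single bond, C5-C4 drops to a single bond, and C3-C5 rises to a double bond. The reacting atoms form a ring of six atoms at the transition state.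

Where, then, is the fork? Nothing in these bond changes separates the two paths, for both make C8-C6 and C4-O7. They go by name instead, endo and exo, with the cyclobutyl group on C6 as the reference group. The endo path ends in `C1=C[C@H]2O[C@@H](C3CCC3)[C@@H]1C21CC1` and the exo path ends in `C1=C[C@H]2[C@H](C3CCC3)O[C@@H]1C21CC1`, with the same atoms joined the same way.

What would someone see who has only the structures? The forecaster reasoned that a saturated ring on C6 would offer the endo arrangement no orbital help. It thought that contact between the cyclobutyl group and the diene framework would be what remained. The forecaster expected that the endo approach would carry that group over the forming ring, and that the exo approach would send it into open space. The forecaster expected that the exo path would have the lower barrier, and that the gap would be clear.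

Now the energies: here the level is ωB97M-V/def2-TZVP//B3LYP-D3(BJ)/def2-SVP in the gas phase, energies are told in electronic energy and a barrier is measured from the separated molecules, save where something else is named. The blind forecast that the exo path would have the lower barrier does not hold: the barrier in electronic energy above the separated molecules at ωB97M-V/def2-TZVP//B3LYP-D3(BJ)/def2-SVP in the gas phase on the endo path, 21.9 kcal/mol, is lower than that on the exo path, 23.9 kcal/mol.

How wide is the separation between the two saddle points? The barrier in electronic energy above the separated molecules at ωB97M-V/def2-TZVP//B3LYP-D3(BJ)/def2-SVP in the gas phase of the exo path lies 2.0 kcal/mol above that of the endo path. The blind forecast of 2.0 kcal/mol for the gap by which the exo path would lie below the other, both barriers taken in electronic energy above the separated molecules at ωB97M-V/def2-TZVP//B3LYP-D3(BJ)/def2-SVP in the gas phase, came out 4.0 kcal/mol too large. On the fork set out above, the endo path is favoured over the exo path, of the paths computed.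

A sceptic then asks what lies behind a gap of that kind. Could it already be present in the products, which differ in stereochemistry alone? The reaction energy in electronic energy between the separate, relaxed molecules of the two sides at ωB97M-V/def2-TZVP//B3LYP-D3(BJ)/def2-SVP in the gas phase on the endo path, -7.9 kcal/mol, and that on the exo path, -7.6 kcal/mol, are about the same.

Next come the transition states, with questions about distances and bond orders. One definition has to stand first: by bond order is meant the Wiberg bond order in the IAO basis, at B3LYP-D3(BJ)/def2-SVP. Where along the path do the two saddle points stand? The transition state is central in both paths. And how do the forming bonds compare between the paths? The two paths are about the same in the C8-C6 distance, the C4-O7 distance, the mean share of their change in bond order that the two forming bonds have made and the synchronicity, all at the transition state.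

For the exo transition state there is one further thing to ask of the two new bonds: does one of them run ahead of the other? C8-C6 is further along than C4-O7 at the exo transition state.

One doubt remains, about the method itself. What do the two barriers come to with the method that produced the geometries? The barrier in electronic energy above the separated molecules at B3LYP-D3(BJ)/def2-SVP in the gas phase on the endo path, 19.0 kcal/mol, is lower than that on the exo path, 20.9 kcal/mol.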